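The 4-methoxyphenyl member: `COc1ccc(/[C:6](=[CH:1]/[CH:9]=[N:7]/C)[CH3:5])cc1>>COc1ccc([C:6](/[CH:1]=[CH:9]\[NH:7]C)=[CH2:5])cc1`. The nitro member: `C/[N:7]=[CH:9]/[CH:1]=[C:6](/[N+](=O)[O-])[CH3:5]>>C[NH:7]/[CH:9]=[CH:1]\[C:6]([N+](=O)[O-])=[CH2:5]`. The pair shown is made of two reactions of a single class: each time, from left to right as drawn, a [1,5] sigmatropic shift of hydrogen from a methyl group, cis to the imine carbon and facing the lone pair of nitrogen, to the nitrogen of a 1-azadiene, giving a dienamine.

One group separates the two members: C6 carries a 4-methoxyphenyl group in the 4-methoxyphenyl member and a nitro group in the nitro member. On the left-hand side of each reaction stands an imine whose nitrogen N7 carries a methyl group and whose carbon C9 is joined to C1. C1 is double-bonded to C6, and C6 carries, beside the varied group, the methyl carbon C5, which holds H5. On the right-hand side stands the dienamine: N7 carries the former H5 beside its methyl group, C1 and C9 are double-bonded, and C5 is a methylene end double-bonded to C6. In both reactions the right-hand side has the H5-N7 bond, which the left-hand side lacks, and H5-C5 is gone. C5-C6 rises to a double bond, as does C1-C9, while C6-C1 drops to a single bond, as does C9-N7. On both sides the varied group is bonded to C6, an atom whose bonds change. In the nitro member the nitrogen of the group is the atom bonded to C6. In the 4-methoxyphenyl member a ring carbon is bonded to C6, and the methoxy group stands further off, at the para position of that ring.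

The same structures, those optimised at B3LYP-D3(BJ)/def2-SVP, are used at both levels; one definition serves both members: right-hand side less left-hand side, taken between the reactant and the product, each at its lowest located minimum; only the level changes; the reaction energies stay electronic and in the gas phase; a difference of 1.0 kcal/mol or less is too close to call; above that, the lower reaction energy is the more negative or less positive one.

For the reaction energy at B3LYP-D3(BJ)/def2-SVP the calculation returns 2.8 kcal/mol for the 4-methoxyphenyl member and 2.7 kcal/mol for the nitro member: too close to call, the difference being 0.1 kcal/mol.

At ωB97M-V/def2-TZVP, 2.6 kcal/mol is computed as the reaction energy of the 4-methoxyphenyl member, 6.3 kcal/mol as that of the nitro member; the 4-methoxyphenyl member's reaction energy is the lower of the two, by 3.7 kcal/mol.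

On paper, the nitro member's reaction forwards and the 4-methoxyphenyl member's backwards add up to an exchange, whose energy is the nitro member's reaction energy less the 4-methoxyphenyl member's.

The step from B3LYP-D3(BJ)/def2-SVP to ωB97M-V/def2-TZVP changes the reaction energy of the 4-methoxyphenyl member by -0.2 kcal/mol and that of the nitro member by +3.6 kcal/mol; that takes the difference from -0.1 kcal/mol to +3.7 kcal/mol: a change of 3.8 kcal/mol.

For this class the count runs over 163 pairs, which draw on 135 reactions: this change of level shifts a reaction energy by 0.9 kcal/mol and the difference within a pair by 0.7 kcal/mol, median sizes; in eight pairs out of ten the difference changes by at most 1.6 kcal/mol; a lower member can be named at B3LYP-D3(BJ)/def2-SVP in 108 pairs: at ωB97M-V/def2-TZVP the same member is lower in 87, the other in 3, and the call is too close in 18; this pair is one of the pairs counted for the class.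

If a further pair from the class is to be judged, the difference at ωB97M-V/def2-TZVP can be put equal to the one at B3LYP-D3(BJ)/def2-SVP, a rule that is off by 1.6 kcal/mol or less eight times out of ten; the lower member stays the lower in 87 of 108 pairs that can be ranked; a difference changes by 0.7 kcal/mol in the median, a reaction energy on its own shifts by 0.9 kcal/mol: more, though not twice as much; whether either level is right in itself, these counts do not say.

For this pair the rule is off by 3.8 kcal/mol, a miss outside the 1.6 kcal/mol that covers eight pairs in ten; the call is too close at B3LYP-D3(BJ)/def2-SVP; at ωB97M-V/def2-TZVP the lower reaction energy belongs to the 4-methoxyphenyl member.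

How often such an estimate holds was counted on some computed cases of the class; for further cases it may hold less often.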